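Read from the drawn structures, the case joins a furan, `C=C/C=C/[c:8]1o[cH:7][cH:1][cH:4]1`, to an enal, `C=C[CH:6]=[O:5]`. In the furan, C8 and C7 are the two ring carbons next to the ring oxygen. C8 carries an open-chain butadienyl group, while C7 carries only hydrogen. C4 and C1 are the remaining ring carbons. In the enal, the carbonyl carbon C6 bears a vinyl group and is doubly bonded to O5. It is this carbonyl group, and neither of the vinyl groups, that takes part.

The product `C=C/C=C/[C@:8]12O[C@H:7]([CH:1]=[CH:4]1)[O:5][C@@H:6]2C=C` shows what has to happen. C8-C6 forms and C7-O5 forms, so two new bonds tie the carbonyl group across the furan. C8-C4 drops to a single bond, C1-C7 drops to a single bond, and C6-O5 drops to a single bond. C4-C1 rises to a double bond. The butadienyl and vinyl groups are drawn unchanged on both sides. At the saddle point the reacting atoms form a ring of six atoms, and the arrangement is endo.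

The saddle point and the minima on both sides were optimised at B3LYP-D3(BJ)/def2-SVP in the gas phase; every other level enters as a single point on those structures. How high is the barrier, what does the reaction energy come to, and how does each number read from one level to the next?

A convention comes first: unless something else is named, an energy here is an electronic energy at B3LYP-D3(BJ)/def2-SVP in the gas phase, and a barrier is counted from the separated molecules. For the geometry's own level the calculation finds a 27.3 kcal/mol barrier in electronic energy above the separated molecules at B3LYP-D3(BJ)/def2-SVP in the gas phase. The accompanying value for the whole step is a reaction energy of 15.4 kcal/mol in electronic energy between the separate, relaxed molecules of the two sides at B3LYP-D3(BJ)/def2-SVP in the gas phase.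

Changing only the basis set yields a 30.8 kcal/mol barrier in electronic energy above the separated molecules at B3LYP-D3(BJ)/def2-TZVP//B3LYP-D3(BJ)/def2-SVP in the gas phase. As for the shift, going from B3LYP-D3(BJ)/def2-SVP to B3LYP-D3(BJ)/def2-TZVP//B3LYP-D3(BJ)/def2-SVP, in electronic energy in the gas phase, raises the barrier, counted from the separated molecules, by 3.5 kcal/mol. Here the step has a reaction energy of 19.7 kcal/mol in electronic energy between the separate, relaxed molecules of the two sides at B3LYP-D3(BJ)/def2-TZVP//B3LYP-D3(BJ)/def2-SVP in the gas phase.

The next level in the series returns a 27.7 kcal/mol barrier in electronic energy above the separated molecules at M06-2X/def2-TZVP//B3LYP-D3(BJ)/def2-SVP in the gas phase. Against the starting level, going from B3LYP-D3(BJ)/def2-SVP to M06-2X/def2-TZVP//B3LYP-D3(BJ)/def2-SVP, in electronic energy in the gas phase, moves the barrier, counted from the separated molecules, by 0.4 kcal/mol, which counts as about the same. Product and reactants are separated by a reaction energy of 10.6 kcal/mol in electronic energy between the separate, relaxed molecules of the two sides at M06-2X/def2-TZVP//B3LYP-D3(BJ)/def2-SVP in the gas phase.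

The remaining level assigns the saddle point a 27.5 kcal/mol barrier in electronic energy above the separated molecules at ωB97M-V/def2-TZVP//B3LYP-D3(BJ)/def2-SVP in the gas phase, and the step a reaction energy of 7.9 kcal/mol in electronic energy between the separate, relaxed molecules of the two sides at ωB97M-V/def2-TZVP//B3LYP-D3(BJ)/def2-SVP in the gas phase. For the barrier, going from B3LYP-D3(BJ)/def2-SVP to ωB97M-V/def2-TZVP//B3LYP-D3(BJ)/def2-SVP, in electronic energy in the gas phase, moves the barrier, counted from the separated molecules, by 0.2 kcal/mol, which counts as about the same.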